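Start with what the drawing carries: `C[C@@:9]1([CH:1]=O)[CH:4]=[CH:5][CH:2]=[C:6]1Oc1ccccc1>>C[C:9]1=[CH:4][CH:5]=[CH:2][C@:6]1(Oc1ccccc1)[CH:1]=O`. On the left, C9 bears a methyl group and the formyl carbon C1, and its ring neighbour C6 bears a phenoxy group. C4 is the other ring neighbour of C9, C2 sits next to C6, and C5 stands between C2 and C4. On the right, the formyl carbon and the phenoxy group share C6, and the methyl group stays on C9. So C1-C9 breaks and C1-C6 forms as a new bond. Around the ring, C9-C4 rises to a double bond, C2-C5 rises to a double bond, C6-C2 drops to a single bond and C5-C4 drops to a single bond.

The step drawn here, read from left to right, is a [1,5]-sigmatropic shift of an acyl group around a cyclopentadiene ring.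

What should such a shift cost? The forecaster reasoned that the formyl group should move readily. It argued that the carbonyl could accept electron density from the diene in the cyclic transition state. It mistakenly expected the phenoxy oxygen to make C6 more nucleophilic, whereas such a π donor does that for C2 and C4, not for the carbon that bears it. And where should the step end? The forecaster thought that the phenoxy group would lose its conjugation with the diene. It concluded that the product should lie above the reactant.

What must be fixed before any barrier can be quoted? Energies are given in electronic energy at ωB97M-V/def2-TZVP//B3LYP-D3(BJ)/def2-SVP in the gas phase, unless something else is named, and a barrier is counted from the reactant at its lowest located minimum. The calculation gives a barrier of 26.6 kcal/mol in electronic energy above the reactant at its lowest located minimum at ωB97M-V/def2-TZVP//B3LYP-D3(BJ)/def2-SVP in the gas phase. The blind forecast of 24.0 kcal/mol for the barrier in electronic energy above the reactant at its lowest located minimum at ωB97M-V/def2-TZVP//B3LYP-D3(BJ)/def2-SVP in the gas phase came out 2.6 kcal/mol too low.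

Is that the only figure for this saddle point? With vibrations counted at zero point, the calculation arrives at a barrier of 25.4 kcal/mol in electronic energy with zero-point energy above the reactant at its lowest located minimum at ωB97M-V/def2-TZVP//B3LYP-D3(BJ)/def2-SVP in the gas phase. Enthalpy comes next, with a barrier of 25.1 kcal/mol in enthalpy above the reactant at its lowest located minimum at ωB97M-V/def2-TZVP//B3LYP-D3(BJ)/def2-SVP in the gas phase. What of free energy? Here stands a barrier of 26.7 kcal/mol in free energy (harmonic, 1 atm) above the reactant at its lowest located minimum at ωB97M-V/def2-TZVP//B3LYP-D3(BJ)/def2-SVP in the gas phase. How much hangs on the low modes? The figure becomes a barrier of 26.0 kcal/mol in free energy (low modes after Grimme, 1 atm) above the reactant at its lowest located minimum at ωB97M-V/def2-TZVP//B3LYP-D3(BJ)/def2-SVP in the gas phase.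

One more choice needs checking. A standard state names the concentration of dissolved species, or the pressure of a gas, at which a free energy is quoted. Referred to a fixed concentration, the step shows a barrier of 26.7 kcal/mol in free energy (harmonic, 1 M) above the reactant at its lowest located minimum at ωB97M-V/def2-TZVP//B3LYP-D3(BJ)/def2-SVP in the gas phase. The low-mode treatment then gives a barrier of 26.0 kcal/mol in free energy (low modes after Grimme, 1 M) above the reactant at its lowest located minimum at ωB97M-V/def2-TZVP//B3LYP-D3(BJ)/def2-SVP in the gas phase.

What happens if the geometries stay and the method changes? The barrier in electronic energy above the reactant at its lowest located minimum in the gas phase, always with the saddle point and the minima on both sides as optimised at B3LYP-D3(BJ)/def2-SVP, comes to 23.8 kcal/mol at B3LYP-D3(BJ)/def2-SVP, 24.2 kcal/mol at B3LYP-D3(BJ)/def2-TZVP, 24.9 kcal/mol at M06-2X/6-31G(d), 22.7 kcal/mol at PBE0-D3(BJ)/def2-SVP and 26.6 kcal/mol at ωB97M-V/def2-TZVP. Set against B3LYP-D3(BJ)/def2-SVP, B3LYP-D3(BJ)/def2-TZVP//B3LYP-D3(BJ)/def2-SVP moves the barrier, counted from the reactant at its lowest located minimum, by 0.5 kcal/mol, which counts as about the same, both in electronic energy in the gas phase. Set against B3LYP-D3(BJ)/def2-SVP, M06-2X/6-31G(d)//B3LYP-D3(BJ)/def2-SVP raises the barrier, counted from the reactant at its lowest located minimum, by 1.1 kcal/mol, both in electronic energy in the gas phase.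

Does a surrounding medium move the number? Going from the gas phase to a conductor-like polarizable continuum model of acetonitrile at B3LYP-D3(BJ)/def2-SVP, in electronic energy, moves the barrier, counted from the reactant at its lowest located minimum, by 0.2 kcal/mol, which counts as about the same. Going from the gas phase to the SMD (solvation model based on density) continuum model of acetonitrile at B3LYP-D3(BJ)/def2-SVP, in electronic energy, moves the barrier, counted from the reactant at its lowest located minimum, by 0.1 kcal/mol, which counts as about the same. Going from the gas phase to a conductor-like polarizable continuum model of toluene at B3LYP-D3(BJ)/def2-SVP, in electronic energy, moves the barrier, counted from the reactant at its lowest located minimum, by 0.1 kcal/mol, which counts as about the same. Going from the gas phase to the SMD (solvation model based on density) continuum model of toluene at B3LYP-D3(BJ)/def2-SVP, in electronic energy, moves the barrier, counted from the reactant at its lowest located minimum, by 0.0 kcal/mol, which counts as about the same.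

Where, then, does the step lead? The path closes on a reaction energy in electronic energy between the minima at the two ends of the path at ωB97M-V/def2-TZVP//B3LYP-D3(BJ)/def2-SVP in the gas phase that comes to 4.6 kcal/mol. A second figure is a reaction energy in electronic energy between the minima at the two ends of the path at B3LYP-D3(BJ)/def2-SVP in the gas phase that comes to 4.8 kcal/mol. A third figure is a reaction energy in electronic energy between the separate, relaxed molecules of the two sides at ωB97M-V/def2-TZVP//B3LYP-D3(BJ)/def2-SVP in the gas phase that comes to 2.1 kcal/mol. The blind forecast of 3.0 kcal/mol for the reaction energy in electronic energy between the separate, relaxed molecules of the two sides at ωB97M-V/def2-TZVP//B3LYP-D3(BJ)/def2-SVP in the gas phase came out 0.9 kcal/mol too high, which counts as a hit.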